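Methyl member: `C[c:4]1[n:9][n:7][cH:11][n:3][n:10]1.C[C:1](C)=[CH2:6]>>C[C@:4]12[N:9]=[N:7][C@H:11]([N:3]=[N:10]1)[CH2:6][C:1]2(C)C`. Ethoxy member: `C[c:4]1[n:9][n:7][cH:11][n:3][n:10]1.CCO[C:1](C)=[CH2:6]>>CCO[C@@:1]1(C)[C@@:4]2(C)[N:9]=[N:7][C@H:11]([N:3]=[N:10]2)[CH2:6]1`. The pair shown is made of two reactions of a single class: each time, from left to right as drawn, a Diels-Alder reaction of an azine with an alkene or allene.

Same in both: the left-hand side has the six-membered ring `C[c:4]1[n:9][n:7][cH:11][n:3][n:10]1`, four nitrogens and two carbons, with a methyl on C4 and a hydrogen on C11. Its partner is an alkene whose methylene end, C6, is double-bonded to C1, and C1 carries one methyl in both members. The right-hand side is in both cases a single bicyclic molecule with C4 and C11 as bridgeheads. C4-C1 forms and C11-C6 forms, and the two alkene carbons become a two-carbon bridge across the old ring. C1-C6 drops to a single bond. In the old ring, N10-N3 rises to a double bond and N9-N7 rises to a double bond, which gives two nitrogen-nitrogen bridges. C4-N10, C4-N9, N3-C11 and N7-C11 each drop to a single bond.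

One group changes: the remaining substituent on C1, a methyl in the methyl member and an ethoxy group, attached through its oxygen, in the ethoxy member. On the left-hand side it sits on C1, an alkene carbon whose bonds change. On the right-hand side it sits on that same C1, now bonded to C4 and C6, so the group is next to the bridgehead C4.

For both members the reaction energy is taken between the separate, relaxed molecules of the two sides, right-hand side less left-hand side; reactants and products keep their gas-phase structures, and the solvent model is applied to these in a single-point calculation; a difference of 1.0 kcal/mol or less is too close to call; above that, the lower reaction energy is the more negative or less positive one; the reaction energies compared are electronic ones, from the single level B3LYP-D3(BJ)/def2-SVP.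

In the gas phase the methyl member shows a reaction energy of -19.8 kcal/mol, the ethoxy member one of -15.2 kcal/mol: a difference of 4.6 kcal/mol, and the methyl member lies lower.

The reaction energies in a conductor-like polarizable continuum model of acetonitrile are -19.3 kcal/mol (the methyl member) and -13.7 kcal/mol (the ethoxy member); the methyl member's reaction energy is the lower of the two, by 5.6 kcal/mol.

The difference, the ethoxy member's reaction energy less the methyl member's, is what a formal exchange would cost or give: the ethoxy member's reaction forwards together with the methyl member's backwards.

As the medium changes, the methyl member's reaction energy shifts by +0.5 kcal/mol, the ethoxy member's by +1.5 kcal/mol; the difference between the two changes by 1.0 kcal/mol, from +4.6 kcal/mol to +5.6 kcal/mol.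

Within the class (319 counted pairs from 277 reactions), signs aside, the median is 1.5 kcal/mol for a reaction energy's shift and 0.7 kcal/mol for a difference's change, and 1.3 kcal/mol bounds the change in eight pairs out of ten; a lower member is named in the gas phase in 233 pairs; in the conductor-like model of acetonitrile that member stays lower in 207, gives way in none, and the call is too close in 26; this pair is one of the pairs counted for the class.

On a further pair from this class, the difference in the gas phase is kept as the estimate in the conductor-like model of acetonitrile, with 1.3 kcal/mol either way covering eight cases out of ten; the lower member stays the lower in 207 of 233 pairs that can be ranked; for a single reaction energy the median shift is 1.5 kcal/mol: at least twice a difference's 0.7 kcal/mol; what is measured is the change of medium, not the error of the continuum model.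

In this pair the difference changes by 1.0 kcal/mol, within the rule's 1.3 kcal/mol; the ranking is the same both times: the methyl member lies lower in the gas phase and in the conductor-like model of acetonitrile.

How often such an estimate holds was counted on some computed cases of the class; for further cases it may hold less often.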